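`CN(C)C(=O)[C@@H:1](C)[CH2:8][N+:5](C)(C)[O-:2]`

A dimethylamide group, a methyl group and the hydrogen H1 sit on C1, and its fourth neighbour is the methylene carbon C8, which is bonded to N5 of an amine oxide: `CN(C)C(=O)[C@@H:1](C)[CH2:8][N+:5](C)(C)[O-:2]>>CN(C)C(=O)[C:1](C)=[CH2:8].C[N:5](C)[OH:2]`. As drawn, from left to right, this step is a Cope elimination. The reactant is neutral overall and carries two formal charges, plus on N5 and minus on O2. Besides C8 and O2, N5 bears two methyl groups. C1 is a stereocentre as drawn. The atoms O2, N5, C8, C1 and H1 form a chain in the reactant, with O2 and H1 at its two ends. H1 passes from C1 to O2: the C1-H1 bond breaks and the O2-H1 bond forms. The C8-N5 bond breaks in the same step, and C1-C8 rises to a double bond. Two molecules result. One is the unsaturated amide `[CH2:8]=[C:1](C)C(=O)N(C)C`, with C8 as its methylene end and C1 as a stereocentre no longer. The other is the hydroxylamine `C[N:5](C)[OH:2]`, a neutral molecule in which O2 bears the former H1. Barriers are told in electronic energy, at B3LYP-D3(BJ)/def2-SVP; the geometries are those optimised in the gas phase, and a solvent model enters by single-point energies on them; as its zero a barrier has the reactant at its lowest located minimum. This step's barrier is 21.8 kcal/mol in a conductor-like polarizable continuum model of acetonitrile and 20.3 kcal/mol in the SMD (solvation model based on density) continuum model of acetonitrile, a shift of -1.5 kcal/mol with the change of model. With 64 steps of this class counted, eight of ten shifts lie from -1.6 kcal/mol to -0.8 kcal/mol, around a median of -1.2 kcal/mol; this step, itself counted, lies within that span. With a further step of the class in view, take 1.2 kcal/mol off the value in the conductor-like model of acetonitrile, and the result estimates that step's barrier in the SMD model of acetonitrile; the margin on that is 0.4 kcal/mol, the farthest that the span runs from its median; the margin tells how well the one model's barrier can stand in for the other's, nothing on either model's accuracy. Carried out on this step, the rule gives 21.8 kcal/mol less 1.2 kcal/mol, that is 20.6 kcal/mol, while the SMD model of acetonitrile gives 20.3 kcal/mol, a distance of 0.3 kcal/mol, inside the margin; had nothing been taken off, 1.5 kcal/mol would lie between the two.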